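Notes to self on the fork in the rearrangement of `C/[CH:1]=[CH:7]\[CH2:5][O:9]/[CH:3]=[CH:6]/F`. Start with what sits where. C1 carries a methyl group and is double-bonded to C7, drawn cis. C7 is joined to the methylene carbon C5, and C5 hangs on the ether oxygen O9. On the other side of O9 comes C3, double-bonded to C6, and C6 carries the fluorine, drawn trans. That is an allyl part and a vinyl part joined through one oxygen.

The bond changes are the same on both paths. C6-C1 forms and O9-C5 breaks. C3-O9 rises to a double bond, which gives the aldehyde, and C5-C7 rises to a double bond, which gives the terminal alkene. C6-C3 drops to a single bond and C7-C1 drops to a single bond. The reacting atoms form a ring of six atoms at the transition state, and the paths go by the shape of that ring: chair or boat. The chair path gives `[CH2:5]=[CH:7][C@H:1](C)[C@H:6](F)[CH:3]=[O:9]`, the boat path gives `[CH2:5]=[CH:7][C@@H:1](C)[C@H:6](F)[CH:3]=[O:9]`. Both C1 and C6 become stereocentres, and the two products are diastereomers that differ in the configuration at C1.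

What would one say from the structures alone? The forecaster reasoned that a six-atom ring of this kind should prefer the chair, because the boat would eclipse the two developing pi systems and would give up the staggered arrangement around the partial bonds. It thought that the cis methyl on C1 would be pseudoaxial in the chair, and that this cost should be smaller in the boat. The fluorine on C6 was expected to be pseudoequatorial and to discriminate hardly at all between the shapes. The forecaster expected that the chair path would have the lower barrier, by a gap that the axial methyl should have reduced.

Convention for the energies: the level is ωB97M-V/def2-TZVP//B3LYP-D3(BJ)/def2-SVP in the gas phase and the energies are given in electronic energy, unless something else is named; a barrier is counted from the reactant at its lowest located minimum. On the ordering, the blind forecast that the chair path would have the lower barrier holds: the barrier in electronic energy above the reactant at its lowest located minimum at ωB97M-V/def2-TZVP//B3LYP-D3(BJ)/def2-SVP in the gas phase on the boat path, 35.4 kcal/mol, is higher than that on the chair path, 28.8 kcal/mol. The blind forecast of 3.0 kcal/mol for the gap by which the chair path would lie below the other, both barriers taken in electronic energy above the reactant at its lowest located minimum at ωB97M-V/def2-TZVP//B3LYP-D3(BJ)/def2-SVP in the gas phase, came out 3.6 kcal/mol too small.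

Put side by side, the barrier in electronic energy above the reactant at its lowest located minimum at ωB97M-V/def2-TZVP//B3LYP-D3(BJ)/def2-SVP in the gas phase of the boat path lies 6.6 kcal/mol above that of the chair path. As verdict, the chair path is favoured over the boat path, of the paths computed. For the product side, the reaction energy in electronic energy between the separate, relaxed molecules of the two sides at ωB97M-V/def2-TZVP//B3LYP-D3(BJ)/def2-SVP in the gas phase on the chair path, -22.2 kcal/mol, and that on the boat path, -21.9 kcal/mol, are about the same.

Now what sets the two transition states apart. For bookkeeping, the charges are IAO charges and the bond orders are of Wiberg's kind, in the IAO basis, at B3LYP-D3(BJ)/def2-SVP. On position along the path, the transition state is central in both paths. Within each ring, at the chair transition state, C6-C1 is less advanced than O9-C5, and O9-C5 is further along than C6-C1 at the boat transition state. For the breaking bond, the share of its change in bond order that O9-C5 has made at the boat transition state, 63%, is larger than that at the chair transition state, 56%. Everything else I checked: the two paths are about the same in the share of its change in bond order that C6-C1 has made, the charge on C6, the charge on O9, the charge on C5 and the charge on C1, all at the transition state. Finally, at the level of the geometries, the barrier in electronic energy above the reactant at its lowest located minimum at B3LYP-D3(BJ)/def2-SVP in the gas phase on the chair path, 22.7 kcal/mol, is lower than that on the boat path, 28.4 kcal/mol.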